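The reaction as drawn is `CC(=O)/[CH:9]=[N+:6](/C)[O-:2].COC[CH:3]=[CH2:4]>>COC[C@@H:3]1[C@@H:9](C(C)=O)[N:6](C)[O:2][CH2:4]1`. C9 bears an acetyl group and a hydrogen and is doubly bonded to N6, which carries a methyl group and the oxygen O2 with its formal negative charge. In the other molecule, C3 bears a methoxymethyl group and is doubly bonded to the terminal methylene carbon C4. The step drawn here, read from left to right, is a 1,3-dipolar cycloaddition of a nitrone to an alkene. The bonds C9-C3 and O2-C4 form and close a five-membered ring, while C9-N6 and C3-C4 each drop to a single bond. The transition state is endo with the methoxymethyl group as reference, and s-trans at the acetyl carbonyl.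

The forecaster reasoned that the acetyl group would pull electron density out of the dipole and lower its unoccupied orbital. It judged the alkene to be close to a plain monosubstituted olefin, and it expected the filled alkene orbital to donate into the nitrone. The barrier should then be somewhat lower than for an unactivated nitrone. The forecaster reasoned that two new sigma bonds in place of two pi bonds would stabilize the product. It expected the lost conjugation between acetyl group and nitrone to trim that gain slightly, and it expected the new ring to do the same.

What follows is electronic energy at ωB97M-V/def2-TZVP on geometries from B3LYP-D3(BJ)/def2-SVP in the gas phase, with each barrier counted from the separated molecules, wherever nothing else is named. For this step the calculation yields a barrier that comes to 11.7 kcal/mol in electronic energy above the separated molecules at ωB97M-V/def2-TZVP//B3LYP-D3(BJ)/def2-SVP in the gas phase. On the height of this climb, the blind forecast of 13.5 kcal/mol for the barrier in electronic energy above the separated molecules at ωB97M-V/def2-TZVP//B3LYP-D3(BJ)/def2-SVP in the gas phase turned out 1.8 kcal/mol too high, which counts as a hit. The next question is how far the number depends on the level. Keeping the structures of the saddle point and of the minima on both sides as B3LYP-D3(BJ)/def2-SVP gave them, the barrier in electronic energy above the separated molecules in the gas phase is 6.5 kcal/mol at B3LYP-D3(BJ)/def2-SVP, 16.6 kcal/mol at B3LYP/6-31G(d), 5.4 kcal/mol at PBE0-D3(BJ)/def2-SVP, 11.5 kcal/mol at ωB97X-D/6-311+G(d,p) and 11.7 kcal/mol at ωB97M-V/def2-TZVP. Set against the geometry's own level, from B3LYP-D3(BJ)/def2-SVP to B3LYP/6-31G(d)//B3LYP-D3(BJ)/def2-SVP the barrier, counted from the separated molecules, rises by 10.1 kcal/mol; both barriers are in electronic energy in the gas phase. In the same comparison, from B3LYP-D3(BJ)/def2-SVP to PBE0-D3(BJ)/def2-SVP//B3LYP-D3(BJ)/def2-SVP the barrier, counted from the separated molecules, falls by 1.1 kcal/mol; both barriers are in electronic energy in the gas phase. Alongside these, from B3LYP-D3(BJ)/def2-SVP to ωB97X-D/6-311+G(d,p)//B3LYP-D3(BJ)/def2-SVP the barrier, counted from the separated molecules, rises by 5.0 kcal/mol; both barriers are in electronic energy in the gas phase.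

The path ends with a -27.4 kcal/mol reaction energy in electronic energy between the minima at the two ends of the path at ωB97M-V/def2-TZVP//B3LYP-D3(BJ)/def2-SVP in the gas phase. It also carries a -19.9 kcal/mol reaction energy in electronic energy between the minima at the two ends of the path at B3LYP-D3(BJ)/def2-SVP in the gas phase. The overall balance comes to a -35.0 kcal/mol reaction energy in electronic energy between the separate, relaxed molecules of the two sides at ωB97M-V/def2-TZVP//B3LYP-D3(BJ)/def2-SVP in the gas phase. The blind forecast of -29.0 kcal/mol for the reaction energy in electronic energy between the separate, relaxed molecules of the two sides at ωB97M-V/def2-TZVP//B3LYP-D3(BJ)/def2-SVP in the gas phase turned out 6.0 kcal/mol too high.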